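Here is the step to look at: `CCOC(=O)c1sc(SCC)c2c1CC(C)(C)C[C:5]2=[O:2].[RuH2:6]<-1<-2(<-[C-]#[O+])<-[NH:3](CC[P]1(C(C)C)C(C)C)CC[P]2(C(C)C)C(C)C>>CCOC(=O)c1sc(SCC)c2c1CC(C)(C)C[C@@H:5]2[O-:2].[RuH+:6]<-1<-2(<-[C-]#[O+])<-[P](C(C)C)(CC[NH:3]1CC[P]2(C(C)C)C(C)C)C(C)C`. As drawn, C5-H6 forms, and Ru6-H6 breaks. The change drawn is a hydride transfer from ruthenium to a carbonyl carbon, which gives an ion pair.

The organic partner is a ketone, with O2 on C5. Its cyclohexanone ring is fused to a thiophene and carries a gem-dimethyl group. The thiophene bears an ethyl ester, well away from the action, and an ethylthio group, which flanks the ketone. The metal partner is a ruthenium hydride. The ligands of Ru6 at the start include carbon monoxide and an amine pincer with two diisopropylphosphino arms. Ru6 holds H6 and also a second hydride, which stays in place in the drawing of the end. N3 carries H3, and that hydrogen is the one to keep an eye on alongside H6. At the end of the drawing, C5 is a stereocentre holding the former H6 and an oxide, O2, and the metal partner is a cation.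

A neural network potential named OrbMol v2 supplied both geometries and energies.

The drawing leaves some questions open. Do the two partners meet before H6 moves? How far apart are C5 and Ru6 from H6 on its way across? Does H3 take part, and does it stay on N3 or go over to O2? Does H6 let go of Ru6 entirely?

The two molecules form one complex at the start. C5-H6 reads 1.52 Å at the top of the barrier, and at the top of the barrier Ru6-H6 is 1.78 Å. O2-C5 reads 1.27 Å at the top of the barrier, and Ru6-N3 is 2.18 Å at the top of the barrier. N3-H3 measures 1.03 Å at the top of the barrier, and O2···H3 is 2.01 Å at the top of the barrier. The angle Ru6-H6-C5 measures 144° at the top of the barrier, and the angle N3-H3-O2 is 144° at the top of the barrier. At the end H3 is still on N3 and holds O2, and the two ions lie together as a pair. Though it is not drawn, at the end H6 is still held by Ru6 as well. No bond lengths are given for the start and the end, as too few were checked.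

Now for the energies. OrbMol v2 was fitted to ωB97M-V/def2-TZVPD; a small network taught at that level on similar steps corrected the electronic energies. Electronic energies include no zero-point energy, while a hydrogen moves in this step. Gas-phase electronic energy is meant, counted from the starting minimum. The path from the complex to the ion pair crosses a saddle point 15.2 kcal/mol above the start. The barrier is counted from a single arrangement and conformer of the partners, and a lower one may exist. Counted from the start, the final form is 13.9 kcal/mol higher. In one direction, forward or back, the barrier lies near the error of the method. The remaining steps of the cycle were not computed.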